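Question: follow the step `C[C:1]1=[C:9](C)[C@@H:7]2CC[C@H:4]1[C:8]2=[O:6]>>C[C:1]1=[CH:4]CC[CH:7]=[C:9]1C.[C-:8]#[O+:6]` from the reactant end of its path to the product end, and say where its transition state lies, how high its barrier stands and how its bonds change.

The answer starts with the groups around the reacting atoms. C1 and C9 are the two carbons of the double bond of the reactant, and each carries a methyl group. C9 is bonded to C7, and C1 is bonded to C4. C7 and C4 each carry one hydrogen, and each is bonded to the carbonyl carbon C8, which holds O6 by a double bond. C8 has no other neighbour, so it forms a one-carbon bridge between C7 and C4. On the other side, these two bridgeheads are linked by two methylene groups. The drawn reactant thus holds a six-membered ring with a carbonyl bridge across it.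

Comparing the two sides of the arrow gives the bonds that change. C7-C8 breaks and C4-C8 breaks, so C8 leaves with O6 as carbon monoxide, drawn with a triple bond between the two atoms. In the ring that stays behind, C7-C9 rises to a double bond, C1-C4 rises to a double bond and C9-C1 drops to a single bond. The step drawn here, read from left to right, is a cheletropic loss of carbon monoxide from a cyclic ketone to a diene.

From the structures alone, a forecaster expected a simple picture. The forecaster reasoned that C4-C8 and C7-C8 were equivalent by symmetry, so neither bond should lead and both should lengthen in concert. It pictured a single reorganisation of the electrons from the two breaking bonds into the new conjugated system and the carbon-oxygen triple bond, and it concluded that the path should run in one stage without any intermediate. The forecaster expected a strongly exothermic step, since the diene would gain conjugation and the carbon monoxide would leave as a very stable small molecule. With such a drive, the transition state should come early. The forecaster reasoned that the two methyl groups should slightly stabilise the developing diene and nudge the barrier down, and that the barrier should be one that mild heating could pass.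

Now the path itself. Energies are given in electronic energy at B3LYP-D3(BJ)/def2-SVP in the gas phase, unless something else is named, and a barrier is counted from the minimum at the reactant end of the path. By bond order is meant the Wiberg bond order in the IAO basis. What there is to look at along the path is the pair of bonds that hold C8 to the ring: at 3% of the stretch of the path in which the bonds change the electronic energy at B3LYP-D3(BJ)/def2-SVP in the gas phase is 11.7 kcal/mol above the minimum at the reactant end of the path, with C7-C8 at 1.63 Å (bond order 0.86), C4-C8 at 1.63 Å (0.86).

Where on the path does the energy peak? The transition state comes at 48% of the stretch of the path in which the bonds change. How high is that saddle point? Its height comes out as a 36.3 kcal/mol barrier in electronic energy above the minimum at the reactant end of the path at B3LYP-D3(BJ)/def2-SVP in the gas phase. Beside it stands a 39.7 kcal/mol barrier in electronic energy above the minimum at the reactant end of the path at ωB97M-V/def2-TZVP//B3LYP-D3(BJ)/def2-SVP in the gas phase. The blind forecast of 22.0 kcal/mol for the barrier in electronic energy above the minimum at the reactant end of the path at B3LYP-D3(BJ)/def2-SVP in the gas phase lies 14.3 kcal/mol under the calculated value.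

The same pair of bonds at the saddle point tells how far the changes have come: at 48% of the stretch of the path in which the bonds change the electronic energy at B3LYP-D3(BJ)/def2-SVP in the gas phase is 36.3 kcal/mol above the minimum at the reactant end of the path, with C7-C8 at 2.08 Å (bond order 0.41), C4-C8 at 2.09 Å (0.41). The blind forecast that the transition state would be early does not hold: judged by how far the bond changes have come, the transition state is central.

Do the two breaking bonds keep pace with each other? C7-C8 reaches half of its change at 44% of the stretch of the path in which the bonds change, and C4-C8 reaches half of its change at 44% of that stretch. C4-C8 and C7-C8 are about equally far along at the transition state. On the sequence of events, the blind forecast that the two bonds would change together along the path holds: along the path C4-C8 and C7-C8 change together. As for the shape of the whole path, the forecast that the path would run in one stage holds: the path has a single stage.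

Beyond the saddle point, the pair of bonds to C8 is again what to watch: at 97% of the stretch of the path in which the bonds change the electronic energy at B3LYP-D3(BJ)/def2-SVP in the gas phase is 20.1 kcal/mol above the minimum at the reactant end of the path, with C7-C8 at 2.62 Å (bond order 0.06), C4-C8 at 2.62 Å (0.06). At 97% of that stretch the path is not yet at its end: the energy there lies 11.2 kcal/mol above the minimum at the product end of the path. The step as a whole has a reaction energy of 8.9 kcal/mol in electronic energy between the minima at the two ends of the path at B3LYP-D3(BJ)/def2-SVP in the gas phase. The blind forecast of a strongly exothermic step does not hold at this level: between these minima the step runs uphill.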